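`N#Cc1ccc([N:1]=[N+:4]=[N-:8])cc1.C/[CH:5]=[CH:9]\OC(F)(F)F`

One group is all that separates the two reactions: on C9 of the alkene, `C/C=C\OC(F)(F)F` carries trifluoromethoxy and `C/C=C\CC#N` carries cyanomethyl. The partner in both is the same azide, `N#Cc1ccc([N:1]=[N+:4]=[N-:8])cc1`, whose aryl ring carries a cyano group para to N1. The trifluoromethoxy member is drawn as `N#Cc1ccc([N:1]=[N+:4]=[N-:8])cc1.C/[CH:5]=[CH:9]\OC(F)(F)F>>C[C@@H:5]1[N:1](c2ccc(C#N)cc2)[N:4]=[N:8][C@@H:9]1OC(F)(F)F`, and the cyanomethyl member as `N#Cc1ccc([N:1]=[N+:4]=[N-:8])cc1.C/[CH:5]=[CH:9]\CC#N>>C[C@@H:5]1[N:1](c2ccc(C#N)cc2)[N:4]=[N:8][C@@H:9]1CC#N`.

Where does the changed group sit relative to the atoms that react? The drawing settles this. N1 of the azide, the nitrogen that bears the aryl ring, bonds to C5, the alkene carbon with the methyl group. The terminal nitrogen N8 bonds to C9. Two bonds form, N1-C5 and N8-C9, and a ring of five atoms closes through N1, N4, N8, C9 and C5. C5-C9 drops to a single bond, and N1-N4 drops to a single bond. The varied group therefore stands directly on an atom that gains a bond, and the methyl group on C5 stays the same in both reactions.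

Three questions are open. How high is the barrier with each group? What does each member's transition state look like, at C9 above all? Where does each step end?

The barriers come first. Energies are given in electronic energy at ωB97M-V/def2-TZVP//B3LYP-D3(BJ)/def2-SVP in the gas phase and a barrier is counted from the separated molecules, unless something else is named. In the calculation, from the trifluoromethoxy member to the cyanomethyl member the barrier in electronic energy above the separated molecules at ωB97M-V/def2-TZVP//B3LYP-D3(BJ)/def2-SVP in the gas phase goes down by 4.3 kcal/mol, from 22.0 kcal/mol to 17.7 kcal/mol.

How far has each member come at its transition state? The charges are IAO charges and the bond orders are of Wiberg's kind, in the IAO basis, at B3LYP-D3(BJ)/def2-SVP. The transition state is early in both members.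

The group stands on C9. The bond to ask about is N8-C9, then N1-C5 on the methyl-bearing carbon. The charges on the atoms at the ends of these bonds belong to the same question. The two members are about the same in the share of its change in bond order that N1-C5 has made, the share of its change in bond order that N8-C9 has made, the charge on N1, the charge on N8 and the charge on C5, all at the transition state.

Now C9 itself, the atom that carries the changed group. What charge does it hold in each member? The charge on C9 at the transition state of the cyanomethyl member, -0.14 e, is more negative than that at the transition state of the trifluoromethoxy member, 0.03 e.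

Where does each step end? The products are `C[C@H:5]1[C@@H:9](OC(F)(F)F)[N:8]=[N:4][N:1]1c1ccc(C#N)cc1` and `C[C@H:5]1[C@@H:9](CC#N)[N:8]=[N:4][N:1]1c1ccc(C#N)cc1`, each with the same ring, N1 bearing the aryl group and C9 the varied group. The reaction energy in electronic energy between the separate, relaxed molecules of the two sides at ωB97M-V/def2-TZVP//B3LYP-D3(BJ)/def2-SVP in the gas phase for the trifluoromethoxy member, -29.6 kcal/mol, is higher than that for the cyanomethyl member, -32.9 kcal/mol.

One further question remains: how do the two barriers stand with the method used for the geometries and frequencies? For these two members, the barrier in electronic energy above the separated molecules at B3LYP-D3(BJ)/def2-SVP in the gas phase for the cyanomethyl member, 11.0 kcal/mol, is lower than that for the trifluoromethoxy member, 15.6 kcal/mol.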